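The forecaster could see the structures and the list of bonds that change, and it could see no energy, no length and no charge. The step as drawn is `C[S@@:9](=[O:6])[C:4](C)(CCC(=O)C(F)(F)F)[CH3:3]>>C[S:9][OH:6].C[C:4](CCC(=O)C(F)(F)F)=[CH2:3]`. The step drawn here, read from left to right, is a sulfoxide syn elimination.

Reading the drawing, C4 carries two methyl carbons, one of them C3, along with a chain that ends in a trifluoromethyl ketone, and it is bonded to S9. S9 carries a methyl group and O6. H3 must leave C3 and land on O6. The C4-S9 bond breaks, S9-O6 drops to a single bond, and C3-C4 rises to a double bond. The products are `CSO` and the alkene `C=C(C)CCC(=O)C(F)(F)F`.

The forecaster thought the tertiary center at C4 should give up sulfur readily because the alkene formed would be the more substituted one, a mistaken premise in that this terminal alkene is less substituted than the one that elimination into the chain would give. It reasoned that the alkyl groups would steady partial positive charge on C4. The trifluoromethyl ketone was expected to pull only mildly from its distance. The forecaster concluded that the barrier should lie under those of secondary and primary sulfoxides. For the geometry it reasoned that the C4-S9 bond should be advanced in its cleavage while H3 would stand roughly midway between C3 and O6. It expected H3-C3 to be stretched noticeably and H3-O6 to be still incomplete. The forecaster concluded that the transition state would be central.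

Now to the calculation, beginning with the overall shape of the reaction. The path has a single stage. The top of that path is a true saddle, with a single imaginary frequency of 1022i cm-1.

The hydrogen deserves the opening look, since it is the atom that travels. It begins with an H3-C3 distance of 1.10 Å at the reactant end of the path. The calculation then has an H3-C3 distance of 1.32 Å at the transition state. The forecast of 1.32 Å for H3-C3 is exactly the calculated value and counts as a hit.

On the oxygen side the optimised structure has an H3-O6 distance of 1.30 Å. The forecast of 1.38 Å for H3-O6 is 0.08 Å longer than the calculated value and counts as a hit. Its final value is an H3-O6 distance of 0.98 Å at the product end of the path.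

For the bond to sulfur, compare a C4-S9 distance of 1.90 Å at the reactant end of the path with a C4-S9 distance of 2.51 Å at the transition state.

What moves as the molecule crosses the top? H3-O6 makes up 53% of the stretching of the three forming and breaking bonds in the imaginary mode, and H3-C3 makes up 46% of the stretching of the three forming and breaking bonds in the imaginary mode. C4-S9 makes up 1% of the stretching of the three forming and breaking bonds in the imaginary mode.

Distances alone leave open how much of each bond is still there, so bond orders come next. Charges are IAO charges and bond orders are Wiberg bond orders in the IAO basis, at B3LYP-D3(BJ)/def2-SVP. The computed structure has H3-C3 with a bond order of 0.50 at the transition state, H3-O6 with a bond order of 0.39 and C4-S9 with a bond order of 0.35. The new alkene carbons stand with C3-C4 with a bond order of 1.34.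

The sulfur and the oxygen can be followed through their charges. Sulfur begins with a charge of 1.00 e on S9 at the reactant end of the path and reaches a charge of 0.57 e on S9 at the transition state. Oxygen begins with a charge of -0.88 e on O6 at the reactant end of the path and reaches a charge of -0.70 e on O6 at the transition state.

How far has each bond come? H3-C3 has made 49% of its change in bond order, and H3-O6 has made 47% of its change in bond order. H3-C3 and H3-O6 are about equally far along at the transition state, and along the path H3-C3 and H3-O6 change together. C4-S9 has made 57% of its change in bond order at the transition state. On average the three forming and breaking bonds stand at 51% of their change in bond order. The step shows a synchronicity of 0.94 at the transition state. The blind forecast that the transition state would be central holds: this is a central transition state.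

That leaves the energy, which is what a synthetic chemist reads for. The setting, unless another is named: electronic energy, ωB97M-V/def2-TZVP//B3LYP-D3(BJ)/def2-SVP, the gas phase, with a barrier measured from the minimum at the reactant end of the path. For the whole step the calculation has an 11.4 kcal/mol reaction energy in electronic energy between the minima at the two ends of the path at ωB97M-V/def2-TZVP//B3LYP-D3(BJ)/def2-SVP in the gas phase. Then comes the height of the climb, across the methods tried. The barrier in electronic energy above the minimum at the reactant end of the path in the gas phase, always with the saddle point and the minima on both sides as optimised at B3LYP-D3(BJ)/def2-SVP, comes to 22.3 kcal/mol at B3LYP-D3(BJ)/def2-SVP, 25.7 kcal/mol at B3LYP/6-31G(d), 29.3 kcal/mol at M06-2X/6-311+G(d,p), 33.3 kcal/mol at M06-2X/def2-TZVP and 34.6 kcal/mol at ωB97M-V/def2-TZVP. The blind forecast of 27.0 kcal/mol for the barrier in electronic energy above the minimum at the reactant end of the path at ωB97M-V/def2-TZVP//B3LYP-D3(BJ)/def2-SVP in the gas phase lies 7.6 kcal/mol under the calculated value.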